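How far does the barrier of this step differ from one level of theory to the next?

Let us look at the drawing before any number: `CC(=O)[N-:2][N+:1](C)=[CH2:3].COC(OC)[C:6]#[CH:5]>>COC(OC)[C:6]1=[CH:5][CH2:3][N:1](C)[N:2]1C(C)=O`. On the left, N2 carries the negative formal charge and an acetyl group. Its neighbour N1 carries the positive formal charge and a methyl group, and it is double-bonded to C3, a methylene end. In the other molecule, C5 is the terminal alkyne carbon and bears one hydrogen, while C6 bears the dimethoxymethyl group. Two bonds form, C3-C5 and N2-C6, and a five-membered ring closes. C3-N1 drops to a single bond, and C5-C6 drops to a double bond.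

As drawn, from left to right, this step is a 1,3-dipolar cycloaddition of an azomethine imine to an alkyne.

The saddle point and the minima on both sides were optimised at B3LYP-D3(BJ)/def2-SVP. Every other level is a single point on those geometries. So there are two questions to put to each level: how high is the barrier, and what is the reaction energy?

What follows is electronic energy at B3LYP-D3(BJ)/def2-SVP in the gas phase, with each barrier counted from the separated molecules, wherever nothing else is named. The geometry's own level gives the step a barrier of 5.5 kcal/mol in electronic energy above the separated molecules at B3LYP-D3(BJ)/def2-SVP in the gas phase. For the two sides, the calculation finds a -67.3 kcal/mol reaction energy in electronic energy between the separate, relaxed molecules of the two sides at B3LYP-D3(BJ)/def2-SVP in the gas phase.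

Now take the level that differs in its basis set alone. Here the step has a barrier of 5.0 kcal/mol in electronic energy above the separated molecules at B3LYP-D3(BJ)/6-31G(d)//B3LYP-D3(BJ)/def2-SVP in the gas phase. Beside it stands a -66.5 kcal/mol reaction energy in electronic energy between the separate, relaxed molecules of the two sides at B3LYP-D3(BJ)/6-31G(d)//B3LYP-D3(BJ)/def2-SVP in the gas phase. In electronic energy in the gas phase, the change from B3LYP-D3(BJ)/def2-SVP to B3LYP-D3(BJ)/6-31G(d)//B3LYP-D3(BJ)/def2-SVP moves the barrier, counted from the separated molecules, by 0.5 kcal/mol: the two values count as about the same.

The pair of levels that leaves out the dispersion term comes next, one basis set after the other. What does B3LYP/def2-SVP give? The computed value is a barrier of 15.2 kcal/mol in electronic energy above the separated molecules at B3LYP/def2-SVP//B3LYP-D3(BJ)/def2-SVP in the gas phase, with a -58.6 kcal/mol reaction energy in electronic energy between the separate, relaxed molecules of the two sides at B3LYP/def2-SVP//B3LYP-D3(BJ)/def2-SVP in the gas phase. In electronic energy in the gas phase, the change from B3LYP-D3(BJ)/def2-SVP to B3LYP/def2-SVP//B3LYP-D3(BJ)/def2-SVP raises the barrier, counted from the separated molecules, by 9.7 kcal/mol.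

And the other member of the pair? Its value is a barrier of 14.7 kcal/mol in electronic energy above the separated molecules at B3LYP/6-31G(d)//B3LYP-D3(BJ)/def2-SVP in the gas phase, and the two sides stand at a -57.8 kcal/mol reaction energy in electronic energy between the separate, relaxed molecules of the two sides at B3LYP/6-31G(d)//B3LYP-D3(BJ)/def2-SVP in the gas phase. In electronic energy in the gas phase, the change from B3LYP-D3(BJ)/def2-SVP to B3LYP/6-31G(d)//B3LYP-D3(BJ)/def2-SVP raises the barrier, counted from the separated molecules, by 9.2 kcal/mol.

One further level remains, ωB97X-D/def2-SVP. It assigns the step a barrier of 8.4 kcal/mol in electronic energy above the separated molecules at ωB97X-D/def2-SVP//B3LYP-D3(BJ)/def2-SVP in the gas phase. For the two sides there is a -73.9 kcal/mol reaction energy in electronic energy between the separate, relaxed molecules of the two sides at ωB97X-D/def2-SVP//B3LYP-D3(BJ)/def2-SVP in the gas phase. In electronic energy in the gas phase, the change from B3LYP-D3(BJ)/def2-SVP to ωB97X-D/def2-SVP//B3LYP-D3(BJ)/def2-SVP raises the barrier, counted from the separated molecules, by 2.9 kcal/mol. Outside that comparison, ωB97M-V/def2-TZVP, which benchmarks usually find more accurate, gives this step a barrier of 11.3 kcal/mol and a reaction energy of -65.5 kcal/mol on the same geometries.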